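`COC[C@H:3]([CH3:1])[O:4][CH:8]=[O:9]>>COC[CH:3]=[CH2:1].[O:4]=[CH:8][OH:9]`

`Fc1ccccc1[C@@H:3]([CH3:1])[O:4][CH:8]=[O:9]>>Fc1ccccc1[CH:3]=[CH2:1].[O:4]=[CH:8][OH:9]`

The two reactions drawn here belong to one class: read from left to right, each is an ester pyrolysis (syn elimination of an acid from a carboxylic or carbonic ester).

The one change between the two structures is the group on C3: the methoxymethyl member carries there a methylene carbon bearing a methoxy group, and the 2-fluorophenyl member carries a benzene ring with fluorine on the ring carbon next to the one bonded to C3. Each molecule is a formate ester of a secondary alcohol. Its C3 bears a hydrogen, the methyl carbon C1, the varied group and the ester oxygen O4; O4 is bonded to the formyl carbon C8, which carries the carbonyl oxygen O9. In both reactions H1 passes from the methyl carbon to the carbonyl oxygen: H1-O9 forms and H1-C1 breaks. C3-O4 breaks in the same step. C1-C3 rises to a double bond, O4-C8 rises to a double bond, and C8-O9 drops to a single bond. The reacting atoms H1, C1, C3, O4, C8 and O9 form a ring of six atoms at the transition state. The varied group stands directly on C3, an atom of that ring, and lies outside it. The products are formic acid from both reactions, allyl methyl ether from the methoxymethyl member, and from the 2-fluorophenyl member the styrene with the same fluorine-bearing ring.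

A gap is called only where it is larger than 1.0 kcal/mol; a barrier means, for both members, the height above the reactant at its lowest located minimum; all barriers here are electronic energies in the gas phase; both levels use one set of geometries, optimised at B3LYP-D3(BJ)/def2-SVP.

The methoxymethyl member comes to a barrier of 46.5 kcal/mol at B3LYP/def2-SVP, the 2-fluorophenyl member to one of 44.2 kcal/mol, a gap of 2.3 kcal/mol with the 2-fluorophenyl member as the lower.

At B3LYP-D3(BJ)/def2-SVP the calculation gives 45.3 kcal/mol for the methoxymethyl member and 43.5 kcal/mol for the 2-fluorophenyl member: the 2-fluorophenyl member has the lower barrier, by 1.8 kcal/mol.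

Going from B3LYP/def2-SVP to B3LYP-D3(BJ)/def2-SVP, the barrier of the methoxymethyl member moves by -1.2 kcal/mol, that of the 2-fluorophenyl member by -0.7 kcal/mol; the 2-fluorophenyl member's barrier less the methoxymethyl member's makes a gap of -2.3 kcal/mol before the change and of -1.8 kcal/mol after, a move of 0.5 kcal/mol.

Taking the counted pairs of the class together, 195 pairs of 212 reactions, a gap moves by 0.3 kcal/mol in the median where a barrier moves by 0.4 kcal/mol (sizes alone), and by 0.9 kcal/mol or less in eight pairs of ten; of the 143 pairs with a called gap at B3LYP/def2-SVP the order is the same at B3LYP-D3(BJ)/def2-SVP for 132, the other way round for none and too close to call for 11; this pair is one of those counted.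

When a further pair of the class is taken up, take the gap at B3LYP/def2-SVP as the estimate of the gap at B3LYP-D3(BJ)/def2-SVP, usually to within 0.9 kcal/mol; against a gap's 0.3 kcal/mol, a barrier's own median move is 0.4 kcal/mol: more, but not twice as much; these numbers are on the change of level alone, not on how true either level is.

This pair's gap moves by 0.5 kcal/mol, within the allowance of 0.9 kcal/mol; the order of the two holds, with the 2-fluorophenyl member the lower at B3LYP/def2-SVP as at B3LYP-D3(BJ)/def2-SVP.

How often such an estimate holds was counted on some computed cases of the class; for further cases it may hold less often.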